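How far along its path does the saddle point lie when `COC(OC)[C:4]1=[CH:6][C:8](=O)[C@H:2]1F>>COC(OC)/[C:4]([CH:6]=[C:8]=O)=[CH:2]/F` runs from left to right, and does this step go with its class?

Start with the bonds that have to be made and broken, and call them by their labels: C8-C2 breaks, and that is the one connection lost outright. No bond forms between atoms that were unconnected in the reactant. The other three bonds stay in place and change their order. The step drawn here, read from left to right, is an electrocyclic ring opening of a cyclobutenone to a vinylketene.

Let us take this slowly and walk around the reactant, atom by atom. Its ring has four members, all of them carbon: C2 is bonded to C4 and to C8, and C6 is bonded to C4 and to C8. C4 and C6 share the double bond of the ring, and C8 carries the carbonyl oxygen.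

Now read across to the product. With C8-C2 gone, the ring is open, and the four carbons form a chain running C2, C4, C6, C8. In the same step, C8-C6 rises to a double bond, and C8 now has double bonds on both sides, one to C6 and one to its oxygen. C4-C2 rises to a double bond as well, and C6-C4 drops to a single bond. Count the double bonds along the chain and you can check the drawing for yourself: C2 to C4, C6 to C8, and C8 to oxygen.

Next, look at what the reacting atoms bear. C2 carries one hydrogen and one fluorine atom, and it is drawn as a stereocentre in the reactant. Both of those substituents stay on C2 in the product, where that carbon is one end of the new alkene. C4 carries a dimethoxymethyl group, a carbon with one hydrogen and two methoxy groups, and this group stays on C4 throughout. C6 carries one hydrogen on both sides of the arrow. C8 carries no hydrogen at all. The breaking bond therefore joins a carbon bearing fluorine to a carbonyl carbon, and the dimethoxymethyl group stands on the ring atom next to C2. The bond to follow along the path is C8-C2.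

A bond's progress is the share made of its change in Wiberg bond order from end to end of the path; the energies, electronic, in the gas phase, at B3LYP-D3(BJ)/def2-SVP, count from the minimum at the reactant end of the path. This step's barrier is 33.2 kcal/mol and its reaction energy -9.2 kcal/mol. The saddle point in numbers: C8-C2 2.10 Å (bond order 0.42). There the breaking bond has come 57% of its way; in its class, 632 steps computed alike, the median is 59% and eight of ten lie between 56% and 63%: this step lies at the lower edge of that span, within a point of its end. These steps split at their median reaction energy, -1.5 kcal/mol: the half with the lower reaction energies has its saddle points at a median of 58%, the other half at 60%: in this class the bonds have come less far at the saddle points of the steps with the lower reaction energies; this step is of the half with the lower reaction energies. The 87 classes computed alike, cut in three by their median reaction energies: in the most downhill third (-107.9 kcal/mol to -31.5 kcal/mol) the classes' saddle points lie at a median of 27%, in the middle third at 39%, in the third at the uphill end (-9.5 kcal/mol to +39.7 kcal/mol) at 51%; this step's class, at -1.5 kcal/mol, is of the last third; for related steps textbooks know this direction, the more downhill the earlier the saddle point, as the Hammond postulate. A next step of this step's class has 4 points to allow for around the class's median: eight of ten or more of its steps keep within that; less far the lower that next step's reaction energy.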